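Read as drawn, the reaction `[CH:9]#[N+:5][NH-:4].CC/[CH:3]=[CH:2]/C>>CC[C@H:3]1[NH:4][N:5]=[CH:9][C@@H:2]1C` has a methyl group on C2 and an ethyl group on C3, the two alkene carbons, and each of these carbons also carries one hydrogen. The step drawn here, read from left to right, is a 1,3-dipolar cycloaddition of a nitrile imine to an alkene. On the left, the nitrile imine is an open chain of three atoms: C9 carries one hydrogen and is triply bonded to N5, which bears a formal positive charge, and N4, attached to N5, carries one hydrogen and a formal negative charge. The alkene has its methyl and ethyl groups drawn trans across C2-C3. On the right stands one neutral molecule with a five-membered ring of C2, C3, N4, N5 and C9. C9-C2 forms between the carbon end of the nitrile imine and the methyl-bearing carbon, and N4-C3 forms between its nitrogen end and the ethyl-bearing carbon. C2-C3 drops to a single bond, and C9-N5 drops to a double bond. Both formal charges are gone on the product side. C2 and C3 are stereocentres there, each drawn with a defined configuration. Only the level of the energy changes: the geometries are those of B3LYP-D3(BJ)/def2-SVP; the comparison is of electronic energies in the gas phase; reaction energies are differences between the separate, relaxed molecules of the two sides. The reaction energy of this step is -65.0 kcal/mol at M06-2X/def2-TZVP, -68.2 kcal/mol at ωB97M-V/def2-TZVP: a shift of -3.2 kcal/mol. In this class, with 323 steps counted, the same change of level shifts the reaction energy by -3.4 kcal/mol in the median, by -4.1 kcal/mol to -2.9 kcal/mol in eight of ten; among those counted, this step lies inside that span. With a further step of this class in hand, take 3.4 kcal/mol off its reaction energy at M06-2X/def2-TZVP to estimate the one at ωB97M-V/def2-TZVP, usually to within 0.7 kcal/mol (how far the span above reaches from its median); what the margin covers is the shift's spread among the counted steps, not the error of either level. Worked on this step, -65.0 kcal/mol less 3.4 kcal/mol makes -68.4 kcal/mol, where ωB97M-V/def2-TZVP gives -68.2 kcal/mol; 0.2 kcal/mol apart, inside the margin.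

How often such an estimate holds was counted on some computed cases of the class; for further cases it may hold less often.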